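On the alkyne `C[C:8]#[CH:3]`, which is propyne, C3 and C8 are the two carbons of the triple bond: C8 carries the methyl group directly, and C3 is the end of the chain with one hydrogen on it. On the partner `C1CCC([S:6][OH:1])C1`, a sulfenic acid, S6 carries O1 and a cyclopentyl group, and O1 carries the hydrogen H1. The ring joins S6 through a ring carbon that has one hydrogen and two ring methylene neighbours. The two molecules add across the triple bond. The O1-H1 bond breaks, and H1 goes to the end carbon, where the new C3-H1 bond forms; S6 goes to the carbon with the methyl group, where the new C8-S6 bond forms. C3-C8, a triple bond in the alkyne, comes out as a double bond, and so does S6-O1, a single bond in the sulfenic acid. What is new in the product `C[C:8](=[CH2:3])[S@:6](C1CCCC1)=[O:1]`, a vinyl sulfoxide, is a methylene end at C3, which now bears two hydrogens, and a sulfur on C8, which now bears the methyl group and S6, while O1 now bears no hydrogen and is the sulfoxide oxygen.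

This reaction's class has a card (a summary in numbers, counted over reactions of one class), which rests on 37 reactions of our own computing; each is, as drawn, a syn addition of a sulfenic acid to an alkyne over five centres, giving the vinyl sulfoxide; all of them pair ethyne with a sulfenic acid, or a terminal alkyne with methanesulfenic acid or another sulfenic acid; their size: 10 to 16 non-hydrogen atoms in all. The card's reactions differ from one another in the group on the triple bond and the group on the sulfur of a sulfenic acid. Energies are electronic energies at ωB97M-V/def2-TZVP//B3LYP-D3(BJ)/def2-SVP in the gas phase; a barrier counts from the separated molecules. Eight of ten barriers of the card lie between 11.6 kcal/mol and 16.1 kcal/mol; the median is 13.1 kcal/mol. With each member left out in turn, the median of the others misses its barrier by 1.6 kcal/mol on the mean and comes within two kcal/mol for 73% of them. Left out in its turn, this reaction is given 13.0 kcal/mol. Calculated, this reaction's barrier is 13.7 kcal/mol. Held against the range that eight in ten of the card's barriers fill, this barrier lies inside it. The estimate stands 0.7 kcal/mol too low, which is smaller than the 1.6 kcal/mol that the card errs by on the mean. At the saddle point, eight of ten of the card's reactions show C3-H1 at 1.38 Å to 1.49 Å; estimate 1.44 Å, calculation 1.44 Å; eight of ten of the card's reactions show C8-S6 at 2.36 Å to 2.46 Å; estimate 2.40 Å, calculation 2.39 Å; eight of ten of the card's reactions show O1-H1 at 1.13 Å to 1.21 Å; estimate 1.17 Å, calculation 1.17 Å.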